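`CC(=O)[CH:1]=[N+:4]=[N-:7].FC(F)[C:6]#[CH:2]>>CC(=O)[C@@H:1]1[N:4]=[N:7][CH:2]=[C:6]1C(F)F`

`CC(=O)[CH:1]=[N+:4]=[N-:7].c1coc([C:6]#[CH:2])n1>>CC(=O)[C@H:1]1[N:4]=[N:7][CH:2]=[C:6]1c1ncco1`

One class holds both reactions shown: taken from left to right as drawn, either one is a 1,3-dipolar cycloaddition of a diazo compound to an alkyne.

The single change between the two reactions is the group on C6: a difluoromethyl group in the difluoromethyl member, and an oxazol-2-yl group in the oxazol-2-yl member, bonded through the ring carbon between the ring oxygen and the ring nitrogen. On the left-hand side of each reaction stand two separate molecules. One, shared by both members, is a diazo compound: C1 bears a hydrogen and an acetyl group and is double-bonded to N4, with the positive formal charge on N4 and the negative one on the terminal N7. The other is a terminal alkyne, with a hydrogen on C2 and the varied group on C6. On the right-hand side stands one molecule, a five-membered ring of C1, N4, N7, C2 and C6, free of formal charges. C1-C6 forms and N7-C2 forms, and these two new bonds close the ring. C1-N4 drops to a single bond, and the triple bond C6-C2 is drawn as a double bond. The varied group sits directly on C6 on both sides, an atom whose bonds change.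

Either member's reaction energy is a difference between the separate, relaxed molecules of the two sides: right-hand side less left-hand side; lower means further towards the negative; at 1.0 kcal/mol or less apart, two reaction energies are too close to call; the four numbers rest on the structures optimised at B3LYP-D3(BJ)/def2-SVP; only the level changes; the reaction energies stay electronic and in the gas phase.

At B3LYP/def2-SVP, -45.9 kcal/mol is computed as the reaction energy of the difluoromethyl member, -44.7 kcal/mol as that of the oxazol-2-yl member; the difference comes to 1.2 kcal/mol, and the lower value belongs to the difluoromethyl member.

At B3LYP-D3(BJ)/def2-SVP the difluoromethyl member shows a reaction energy of -51.9 kcal/mol, the oxazol-2-yl member one of -51.2 kcal/mol: a difference of 0.7 kcal/mol, too close to call.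

The difference, the oxazol-2-yl member's reaction energy less the difluoromethyl member's, is itself a reaction energy: that of a formal exchange, the oxazol-2-yl member's reaction run forwards and the difluoromethyl member's run backwards.

Putting B3LYP-D3(BJ)/def2-SVP in place of B3LYP/def2-SVP shifts the difluoromethyl member's reaction energy by -6.0 kcal/mol and the oxazol-2-yl member's by -6.5 kcal/mol; the difference reads +1.2 kcal/mol at B3LYP/def2-SVP and +0.7 kcal/mol at B3LYP-D3(BJ)/def2-SVP and so changes by 0.5 kcal/mol.

For 329 pairs from 315 reactions of the class, a pair's difference changes by a median of 0.7 kcal/mol, against 6.8 kcal/mol for a reaction energy alone, both as sizes; in eight pairs out of ten the change is 1.7 kcal/mol or less; a lower member is named at B3LYP/def2-SVP in 241 pairs; at B3LYP-D3(BJ)/def2-SVP that member stays lower in 218, gives way in 5, and the call is too close in 18; this pair was itself counted.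

Given a further pair from this class, take the difference as it stands at B3LYP/def2-SVP and use that value at B3LYP-D3(BJ)/def2-SVP: eight pairs out of ten stay within 1.7 kcal/mol; of the 241 ranked pairs the ranking survives in 218; for a single reaction energy the median shift is 6.8 kcal/mol, two times the difference's 0.7 kcal/mol or more; agreement between the two settings is counted; the accuracy of either level is a separate matter.

For this pair the rule is off by 0.5 kcal/mol, a miss within the 1.7 kcal/mol that covers eight pairs in ten; at B3LYP/def2-SVP the lower reaction energy belongs to the difluoromethyl member; at B3LYP-D3(BJ)/def2-SVP the call is too close.

How often such an estimate holds was counted on some computed cases of the class; for further cases it may hold less often.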